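In `c1ccc([C:8]([O:4][CH2:3][CH:1]=[CH2:9])=[S:6])nc1>>c1ccc([C:8](=[O:4])[S:6][CH2:9][CH:1]=[CH2:3])nc1`, the bond to be made is S6-C9 and the bond to be broken is O4-C3. As drawn, from left to right, this step is a concerted [3,3] rearrangement of an O-allylic thiono compound to the S-allylic thiolo compound. The reactant is built on a pyridine ring whose carbon next to the ring nitrogen carries C8. C8 is the thiocarbonyl carbon: it is double-bonded to S6 and single-bonded to O4. O4 carries an allyl chain in which C3 is a methylene group, C1 a methine carbon and C9 the terminal methylene, with the double bond between C1 and C9. C8-O4 rises to a double bond, S6-C8 drops to a single bond, C1-C9 drops to a single bond and C3-C1 rises to a double bond. The product is a thioester: C8 bears a carbonyl oxygen, S6 bears the allyl chain through C9, and C3 is now the terminal methylene. At the saddle point the reacting atoms S6, C8, O4, C3, C1 and C9 lie in a ring of six atoms, in the chair form. Barriers from the reactant at its lowest located minimum, in electronic energy, in the gas phase, on geometries optimised at B3LYP-D3(BJ)/def2-SVP. This step's barrier is 33.1 kcal/mol at M06-2X/def2-TZVP and 32.0 kcal/mol at ωB97M-V/def2-TZVP: it moves by -1.1 kcal/mol. That move has a median of -1.1 kcal/mol in its class (201 steps computed alike) and runs from -1.5 kcal/mol to -0.6 kcal/mol in eight of ten: this step lies inside that span. Take the barrier at M06-2X/def2-TZVP of a next step computed alike and add the median of its class; the barrier at ωB97M-V/def2-TZVP should lie within 0.5 kcal/mol of that: in the class itself that held for eight of ten or more of the steps. With nothing added this step's barriers at M06-2X/def2-TZVP and at ωB97M-V/def2-TZVP lie 1.1 kcal/mol apart; the class's median added gives a sum of 32.0 kcal/mol, 0.0 kcal/mol away: within the allowance. The 201 steps counted include this step.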